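Both paths start from the same two molecules, `[CH:1]#[C:2]c1ccc(Br)cc1` and `C[S:4][OH:3]`, and they have much of their bond work in common. Each moves H3 away from O3 and onto a carbon of the triple bond, and each joins S4 to the other carbon of that bond. In each, O3 stays on S4, and the product drawing shows the two joined by a double bond. The triple bond C1-C2 is drawn double in each product. Two bonds form and one breaks on either path, and a count of bonds leaves the fork open.

What has to be known, then, is which carbon takes which atom. C2 carries the bromophenyl ring, and C1 is the terminal carbon with its one hydrogen. One path is drawn `Brc1ccc([C:2]#[CH:1])cc1.C[S:4][OH:3]>>C[S@@:4]([C:2](c1ccc(Br)cc1)=[CH2:1])=[O:3]`: C2-S4 forms, C1-H3 forms and O3-H3 breaks, giving `C=C(c1ccc(Br)cc1)[S@](C)=O`, with sulfur and ring on the same carbon. The other path is drawn `Brc1ccc([C:2]#[CH:1])cc1.C[S:4][OH:3]>>C[S@@:4](/[CH:1]=[CH:2]/c1ccc(Br)cc1)=[O:3]`: C1-S4 forms, C2-H3 forms and O3-H3 breaks, giving `C[S@](=O)/C=C/c1ccc(Br)cc1`, with sulfur on the terminal carbon and the ring on its neighbour.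

The drawings show the two ends of each path and nothing of what lies between. How long are the changing bonds at each saddle point? How high is each barrier above the separated molecules? Do the products differ as well? And what separates the two transition states?

Geometry can be settled ahead of any energy. On the path that joins S4 to C2, the optimised saddle point has C1-H3 at 1.45 Å and C2-S4 at 2.40 Å and O3-H3 at 1.15 Å at the transition state of the sulfur at more substituted carbon path. On the path that joins S4 to C1, the optimised saddle point has C2-H3 at 1.49 Å and C1-S4 at 2.33 Å and O3-H3 at 1.14 Å at the transition state of the sulfur at less substituted carbon path.

Now the barriers, and a sceptic wants the convention stated ahead of any figure: unless something else is named, an energy here is an electronic energy at ωB97M-V/def2-TZVP on geometries from B3LYP-D3(BJ)/def2-SVP in the gas phase and a barrier is counted from the separated molecules. Going from the sulfur at more substituted carbon path to the sulfur at less substituted carbon path raises the barrier in electronic energy above the separated molecules at ωB97M-V/def2-TZVP//B3LYP-D3(BJ)/def2-SVP in the gas phase by 2.2 kcal/mol, from 12.5 kcal/mol to 14.7 kcal/mol. On that count, the sulfur at more substituted carbon path is favoured over the sulfur at less substituted carbon path, of the paths computed.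

Is there a matching gap between the products? Here the calculation finds that the reaction energy in electronic energy between the separate, relaxed molecules of the two sides at ωB97M-V/def2-TZVP//B3LYP-D3(BJ)/def2-SVP in the gas phase on the sulfur at more substituted carbon path, -31.3 kcal/mol, and that on the sulfur at less substituted carbon path, -31.1 kcal/mol, are about the same.

That leaves the saddle points themselves, and any talk of charge or of how far a bond has come needs its definition: the charges are IAO charges and the bond orders are of Wiberg's kind, in the IAO basis, at B3LYP-D3(BJ)/def2-SVP. Where do the two saddle points stand along their paths? In the calculation, the transition state is early in both paths. And the hydrogen in transit, how does its departure compare with its arrival? For that transfer, O3-H3 and C1-H3 are about equally far along at the transition state of the sulfur at more substituted carbon path, and at the transition state of the sulfur at less substituted carbon path, O3-H3 and C2-H3 are about equally far along. The atoms at the hydroxyl end deserve a check of their own: the two paths are about the same in the O3-H3 distance, the charge on O3 and the charge on H3, all at the transition state.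

The search for a difference turns next to sulfur, the atom that changes partner between the paths. Computed charges give the charge on S4 at the transition state of the sulfur at less substituted carbon path, 0.64 e, is more positive than that at the transition state of the sulfur at more substituted carbon path, 0.61 e. The two carbons of the former triple bond remain to be examined. The saddle point of the path joining S4 to C2 has C1 with a charge of -0.34 e at the transition state of the sulfur at more substituted carbon path and C2 with a charge of -0.03 e. The saddle point of the path joining S4 to C1 has C2 with a charge of -0.18 e at the transition state of the sulfur at less substituted carbon path and C1 with a charge of -0.22 e.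

One test remains for a careful reader: how do the barriers look at the level that supplied the geometries? There, the barrier in electronic energy above the separated molecules at B3LYP-D3(BJ)/def2-SVP in the gas phase on the sulfur at less substituted carbon path, 9.2 kcal/mol, is higher than that on the sulfur at more substituted carbon path, 6.3 kcal/mol.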